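`CS[C:6](=[S:2])[O:9][C:5](C)(C)[CH2:7]C1CC1`

You need one bond made and two broken here: H7-S2 forms, while H7-C7 and C5-O9 break, and the whole step reads `CS[C:6](=[S:2])[O:9][C:5](C)(C)[CH2:7]C1CC1>>CS[C:6]([SH:2])=[O:9].C[C:5](C)=[CH:7]C1CC1`. The step drawn here, read from left to right, is a Chugaev elimination. Now read the reactant, `CS[C:6](=[S:2])[O:9][C:5](C)(C)[CH2:7]C1CC1`, atom by atom. C6 carries the methylthio group, a double bond to S2 and a single bond to O9. O9 is bonded to C5, which bears two methyl groups, and C5 is joined to C7, which bears H7 and the three-membered carbon ring. Follow the atoms round and you meet S2, C6, O9, C5, C7 and H7, the ring of six atoms that the reacting atoms form at the transition state. In the drawing, C7-C5 rises to a double bond, O9-C6 rises to a double bond, and C6-S2 drops to a single bond. On the right you find `CS[C:6](=[O:9])[SH:2]`, with the former H7 on S2, and `C[C:5](C)=[CH:7]C1CC1`, with its double bond between C5 and C7.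

You have two matters to settle on this walk: where the transition state lies, and whether the bonds change together or one after the other. For the walk itself, energies are given in electronic energy at B3LYP-D3(BJ)/def2-SVP in the gas phase and a barrier is counted from the minimum at the reactant end of the path, unless something else is named. For the bonds, bond orders are Wiberg bond orders in the IAO basis and charges are IAO charges.

Keep your eye on the three bonds H7-S2, H7-C7 and C5-O9: the point at 25% of the stretch of the path in which the bonds change has an electronic energy at B3LYP-D3(BJ)/def2-SVP in the gas phase of 21.7 kcal/mol above the minimum at the reactant end of the path, with 2.18 Å for H7-S2 (bond order 0.08), 1.11 Å for H7-C7 (0.84), 1.87 Å for C5-O9 (0.53).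

Where does the transition state lie? The transition state comes at 60% of the stretch of the path in which the bonds change. How high is it? The calculation puts the climb at a barrier of 26.8 kcal/mol in electronic energy above the minimum at the reactant end of the path at B3LYP-D3(BJ)/def2-SVP in the gas phase. Right beside it stands a barrier of 32.6 kcal/mol in electronic energy above the minimum at the reactant end of the path at ωB97M-V/def2-TZVP//B3LYP-D3(BJ)/def2-SVP in the gas phase. And how far have the bonds come at that saddle point? Early or late is judged here by the bond orders: on average the three forming and breaking bonds have come 44% of their way at the transition state (early under 40%, late over 60%), which makes it central; the place on the way, in per cent of the stretch, is a second measure.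

Now, do the bonds change together or one after the other? Along the path H7-C7 lags behind C5-O9, and along the path H7-C7 and H7-S2 change together. Put numbers on each of them: C5-O9 reaches half of its change at 36% of the stretch of the path in which the bonds change, H7-C7 reaches half of its change at 75% of that stretch, and H7-S2 reaches half of its change at 76% of that stretch. The path has a single stage.

Now turn to H7 and its bonds to C7 and S2, and look at C5-O9 once again: the point at 75% of the stretch of the path in which the bonds change has an electronic energy at B3LYP-D3(BJ)/def2-SVP in the gas phase of 25.9 kcal/mol above the minimum at the reactant end of the path, with 1.74 Å for H7-S2 (bond order 0.42), 1.34 Å for H7-C7 (0.48), 2.38 Å for C5-O9 (0.09).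

At 75% of that stretch the path is not yet at its end: the energy there lies 21.1 kcal/mol above the minimum at the product end of the path. The calculation gives a reaction energy of 4.8 kcal/mol in electronic energy between the minima at the two ends of the path at B3LYP-D3(BJ)/def2-SVP in the gas phase.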